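Question: how does the dimethylamino group of `C/[C:3](N)=[N:6]/[C:8](C)(C)[N:7](C)C` travel from C8 to C3 to give `CC(C)=NC(C)(N)N(C)C`, and how high is the climb?

Start with what the drawing shows. C3 carries a methyl group and an amino group and is doubly bonded to N6. N6 is singly bonded to C8, which carries two methyl groups and the dimethylamino nitrogen N7. In the product N7 sits on C3, and C8 is left with its two methyl groups and a double bond to N6. In bond terms, N7-C3 forms and C8-N7 breaks. C3-N6 drops to a single bond, and C8-N6 rises to a double bond. The atoms C3, N6, C8 and N7 make up a ring of four atoms at the transition state.

From the structures alone, the forecaster reasoned that the lone pair on N6 could push toward C8 from the outset. It reasoned that C8-N7 should therefore loosen before the bond to C3 develops. The amino group was expected to be partly released and only then to close onto C3, so that the path would run in two recognisable stages. The forecaster thought that the reactant should be the more stable side, and it concluded that the transition state would come late. For the height, the forecaster judged that the four-membered arrangement and the unfavourable energy balance would make the climb costly, and it guessed a value on that basis.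

Now follow the path itself. Two conventions are needed here: energies are given in electronic energy at B3LYP-D3(BJ)/def2-SVP in the gas phase, unless something else is named, and a barrier is counted from the minimum at the reactant end of the path; the charges are IAO charges and the bond orders are of Wiberg's kind, in the IAO basis.

The place to look near the reactant end is the pair of bonds to N7, the one to C3 and the one to C8. 25% into the stretch of the path in which the bonds change, the electronic energy at B3LYP-D3(BJ)/def2-SVP in the gas phase stands at 57.0 kcal/mol above the minimum at the reactant end of the path; N7-C3 is 1.93 Å long (bond order 0.40), C8-N7 is 1.59 Å long (0.84).

The next thing to settle is where each of these two bonds passes its midpoint. In the calculation, N7-C3 is half changed at 30% of the stretch of the path in which the bonds change, while C8-N7 is half changed at 65% of that stretch. On the sequence: the blind forecast that C8-N7 would change before N7-C3 along the path does not hold: along the path C8-N7 lags behind N7-C3.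

Where is the top of the profile? The computed path shows that the transition state lies at 59% of the stretch of the path in which the bonds change. As to its position, the blind forecast that the transition state would be late does not hold: judged by how far the bond changes have come, the transition state is central.

Beyond the top, look again at the same two bonds to N7. 74% into the stretch of the path in which the bonds change, the electronic energy at B3LYP-D3(BJ)/def2-SVP in the gas phase stands at 58.2 kcal/mol above the minimum at the reactant end of the path; N7-C3 is 1.61 Å long (bond order 0.83), C8-N7 is 2.04 Å long (0.31). The blind forecast that the path would run in two stages does not hold: the path runs in one stage.

What remains is the height. The path's own level gives a 61.0 kcal/mol barrier in electronic energy above the minimum at the reactant end of the path at B3LYP-D3(BJ)/def2-SVP in the gas phase. A single-point energy on the same geometries yields a 57.9 kcal/mol barrier in electronic energy above the minimum at the reactant end of the path at ωB97M-V/def2-TZVP//B3LYP-D3(BJ)/def2-SVP in the gas phase. Concerning the height, the blind forecast of 38.0 kcal/mol for the barrier in electronic energy above the minimum at the reactant end of the path at B3LYP-D3(BJ)/def2-SVP in the gas phase came out 23.0 kcal/mol too low.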